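`CC(C)/[CH:6]=[S+:2]/[O-:3].CC[C:8](C)=[CH2:4]>>CC[C@@:8]1(C)[O:3][S:2][C@H:6](C(C)C)[CH2:4]1`

`CC(C)/[CH:6]=[S+:2]/[O-:3].C[C:8](C(F)(F)F)=[CH2:4]>>CC(C)[C@@H:6]1[S:2][O:3][C@@:8](C)(C(F)(F)F)[CH2:4]1`

Read from left to right, both reactions drawn here are of one class: each is a 1,3-dipolar cycloaddition of a sulfine (a thiocarbonyl oxide) to an alkene.

A single group separates the two reactions: on C8 the ethyl member carries an ethyl group and the trifluoromethyl member a trifluoromethyl group. Everything else in the reactants is common to both drawings. The sulfine is a chain of three atoms, C6, S2 and O3, with a positive formal charge on S2 and a negative one on O3; C6 bears one hydrogen and an isopropyl group. The alkene is a double bond between the methylene carbon C4 and C8, which bears a methyl group beside the varied group. In both members two bonds form, C6-C4 and O3-C8, and no bond breaks as drawn. C6-S2 drops to a single bond, and C4-C8 drops to a single bond. The changed group sits on C8, an atom that gains a bond, O3-C8. Each product is a neutral ring of five atoms, running S2, O3, C8, C4, C6, with the formal charges gone. In it C8 carries the methyl group and the varied group, C6 carries the hydrogen and the isopropyl group, and C4 is a ring methylene. Both C6 and C8 are stereocentres as drawn.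

No structure is optimised anew for either level: the geometries are those of B3LYP-D3(BJ)/def2-SVP; the barriers are told in electronic energy, in the gas phase; for either member a barrier is the height above the separated molecules; gaps of 1.0 kcal/mol or less are left uncalled.

The ethyl member's barrier stands at 6.5 kcal/mol and the trifluoromethyl member's at 6.9 kcal/mol at B3LYP-D3(BJ)/def2-SVP; the gap, 0.4 kcal/mol, is too close to call.

At B3LYP-D3(BJ)/def2-TZVP, the ethyl member has a barrier of 14.5 kcal/mol and the trifluoromethyl member one of 16.3 kcal/mol; the gap is 1.8 kcal/mol, and the lower barrier is the ethyl member's.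

With the change of level the ethyl member's barrier moves by +8.0 kcal/mol and the trifluoromethyl member's by +9.4 kcal/mol; taken as the trifluoromethyl member's barrier less the ethyl member's, the gap is +0.4 kcal/mol at B3LYP-D3(BJ)/def2-SVP and +1.8 kcal/mol at B3LYP-D3(BJ)/def2-TZVP, a move of 1.4 kcal/mol.

Taking the counted pairs of the class together, 436 pairs of 356 reactions, 9.1 kcal/mol is the median size of a barrier's move and 0.9 kcal/mol that of a gap's; eight of ten gaps move by 1.5 kcal/mol or less; the order that is called at B3LYP-D3(BJ)/def2-SVP, in 297 pairs, stands at B3LYP-D3(BJ)/def2-TZVP in 243, is turned round in none and is too close to call in 54; the count holds this pair too.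

Should a further pair of this class come up, the gap at B3LYP-D3(BJ)/def2-SVP stands for the gap at B3LYP-D3(BJ)/def2-TZVP, give or take 1.5 kcal/mol in eight cases of ten; a barrier by itself moves by 9.1 kcal/mol in the median, at least twice as far as a gap (0.9 kcal/mol); none of these numbers says how accurate either level is.

With 1.4 kcal/mol, the move of this pair's gap lies within the 1.5 kcal/mol that eight of ten keep; too close to call at B3LYP-D3(BJ)/def2-SVP, the pair's order is called at B3LYP-D3(BJ)/def2-TZVP: the ethyl member has the lower barrier.

How often such an estimate holds was counted on some computed cases of the class; for further cases it may hold less often.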